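The cyclopropyl member is `CC(=O)[N-:2][N+:6](C)=[CH2:4].C1CC1[CH:9]=[CH2:5]>>CC(=O)[N:2]1[N:6](C)[CH2:4][C@@H:9](C2CC2)[CH2:5]1`, and the methylcarbamoyl member is `CC(=O)[N-:2][N+:6](C)=[CH2:4].CNC(=O)[CH:9]=[CH2:5]>>CNC(=O)[C@@H:9]1[CH2:4][N:6](C)[N:2](C(C)=O)[CH2:5]1`. The two reactions shown share their class: either one, taken from left to right as drawn, is a 1,3-dipolar cycloaddition of an azomethine imine to an alkene.

The single change between the two: the group on C9 is a cyclopropyl group, joined through a ring carbon, in the cyclopropyl member, and a methylcarbamoyl group, joined through its carbonyl carbon, in the methylcarbamoyl member. On the left of each reaction stand two molecules. One is the azomethine imine, the same in both members: N2 carries an acetyl group and the negative formal charge, and N6 carries a methyl group, the positive formal charge and a double bond to the methylene carbon C4. The other is the alkene, with C9 doubly bonded to the methylene carbon C5. On the right of each stands a single molecule with a five-membered ring, running N2, N6, C4, C9, C5 and back to N2. Two bonds are new on the right-hand side: C4-C9 forms and N2-C5 forms. C4-N6 drops to a single bond, C9-C5 drops to a single bond, and the formal charges on N2 and N6 are gone. In both members the changed group sits directly on C9, an atom whose bonds change: on the left as a substituent of the alkene, on the right as a substituent of the ring, where C9 stands between C4 and C5.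

For both members the reaction energy is taken between the separate, relaxed molecules of the two sides, right-hand side less left-hand side; the reaction energies compared come from the single level B3LYP-D3(BJ)/def2-SVP, for the gas phase; lower means more negative or less positive, and a lower member is named only where the two differ by more than 1.0 kcal/mol; the same structures, optimised at B3LYP-D3(BJ)/def2-SVP, are used for both kinds of energy, and the harmonic frequencies come from that level; the conditions behind a free energy are an ideal gas at 1 atm for each molecule, and 298.15 K; a product that is one molecule has less free motion than the two reactants had, and only the free energy counts that loss of entropy. Taken in electronic energy, the reaction energy is -46.3 kcal/mol in the cyclopropyl member's case and -47.4 kcal/mol in the methylcarbamoyl member's; the two differ by 1.1 kcal/mol, with the methylcarbamoyl member the lower. In free energy the reaction energy of the cyclopropyl member is -28.0 kcal/mol and that of the methylcarbamoyl member -27.7 kcal/mol: too close to call, the difference being 0.3 kcal/mol. On paper, the methylcarbamoyl member's reaction forwards and the cyclopropyl member's backwards add up to an exchange, whose energy is the methylcarbamoyl member's reaction energy less the cyclopropyl member's. On going from electronic energy to free energy the reaction energy of the cyclopropyl member shifts by +18.3 kcal/mol, the one of the methylcarbamoyl member by +19.7 kcal/mol: the difference goes from -1.1 kcal/mol to +0.3 kcal/mol, a change of 1.4 kcal/mol. For 288 counted pairs from 303 reactions of the class, 0.5 kcal/mol is the median size of a difference's change, 18.9 kcal/mol that of a reaction energy's shift; in eight pairs out of ten the change is 0.9 kcal/mol or less; 200 pairs can be ranked in electronic energy, and in free energy the ranking is unchanged in 175, reversed in none and lost, as too close, in 25; this pair was itself counted for the class. On a further pair from this class, take the difference in free energy to be its value in electronic energy: within 0.9 kcal/mol of that value eight times out of ten; the ranking is kept in 175 of 200 ranked pairs; for a single reaction energy the median shift is 18.9 kcal/mol: at least twice a difference's 0.5 kcal/mol; what is measured is the change of the kind of energy, not the error of the harmonic treatment. Carried over unchanged, this pair's difference would be off by 1.4 kcal/mol, outside the 0.9 kcal/mol allowed; in electronic energy the lower reaction energy belongs to the methylcarbamoyl member; in free energy the call is too close.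

How often such an estimate holds was counted on some computed cases of the class; for further cases it may hold less often.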